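`COC(OC)/[C:1](C)=[S+:6]/[O-:7].C[C:4]#[C:2]Br>>COC(OC)[C@:1]1(C)[S:6][O:7][C:2](Br)=[C:4]1C`

`C/[C:1](CC#N)=[S+:6]\[O-:7].C[C:4]#[C:2]Br>>C[C@@:1]1(CC#N)[S:6][O:7][C:2](Br)=[C:4]1C`

As drawn, from left to right, either reaction is a 1,3-dipolar cycloaddition of a sulfine (a thiocarbonyl oxide) to an alkyne.

The dimethoxymethyl member and the cyanomethyl member share the same alkyne, a three-carbon chain whose C4-C2 triple bond carries a methyl group on C4 and a bromine atom on C2. They also share the core of the sulfine: C1 is double-bonded to S6, S6 carries O7, the formal positive charge lies on S6 and the formal negative charge on O7, and a methyl group stands on C1. In both reactions two bonds form: C1-C4 joins the sulfine carbon to the methyl-bearing alkyne carbon, and O7-C2 joins the oxygen to the bromine-bearing alkyne carbon. No bond breaks as drawn. C1-S6 drops to a single bond, and C4-C2 is a double bond in the products. The one group that is changed stands directly on C1, the atom at which C1-C4 forms: the dimethoxymethyl member has there a carbon bearing two methoxy groups and one hydrogen, the cyanomethyl member a methylene bearing a cyano group. Each product is a neutral five-membered ring of C1, S6, O7, C2 and C4, with bromine on C2, methyl on C4, and C1 a quaternary stereocentre holding its methyl group and the changed group.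

Each structure is the one optimised in the gas phase, and the solvent model is laid on it by a single point; at 1.0 kcal/mol or less a gap counts as too close to call; electronic energy and the level B3LYP-D3(BJ)/def2-SVP hold for every barrier here; the zero of both barriers is the separated molecules. For the dimethoxymethyl member the barrier in the gas phase is 16.3 kcal/mol, for the cyanomethyl member it is 17.5 kcal/mol; between the two lies a gap of 1.2 kcal/mol, the dimethoxymethyl member being the lower. The dimethoxymethyl member comes to a barrier of 17.3 kcal/mol in a conductor-like polarizable continuum model of toluene, the cyanomethyl member to one of 18.5 kcal/mol; between the two lies a gap of 1.2 kcal/mol, the dimethoxymethyl member being the lower. Going from the gas phase to the conductor-like model of toluene, the barrier of the dimethoxymethyl member moves by +1.0 kcal/mol, that of the cyanomethyl member by +1.0 kcal/mol: taken as the cyanomethyl member's barrier less the dimethoxymethyl member's, the gap is +1.2 kcal/mol before the change and after, no move to the tenth. With 562 pairs of 457 reactions of this class counted, the same change of medium moves a barrier by 1.6 kcal/mol in the median and a pair's gap by 0.2 kcal/mol, sizes without sign; eight of ten gaps move by 0.5 kcal/mol or less; 276 of the pairs have a gap that is called in the gas phase: in the conductor-like model of toluene the order is kept in 243 of these, turned round in none and too close to call in 33; the count holds this pair too. When a further pair of the class is taken up, the gap in the conductor-like model of toluene is estimated as the gap in the gas phase, plus or minus 0.5 kcal/mol in eight cases of ten; a barrier by itself moves by 1.6 kcal/mol in the median, at least twice as far as a gap (0.2 kcal/mol); none of these numbers says how accurate the continuum model is. This pair's own move of the gap, 0.0 kcal/mol, lies within the 0.5 kcal/mol of eight in ten; the pair's order holds: the dimethoxymethyl member has the lower barrier in the gas phase and in the conductor-like model of toluene.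

How often such an estimate holds was counted on some computed cases of the class; for further cases it may hold less often.

The def2-SVP basis is too small for the bonds of oxidised sulfur. With the geometries unchanged, a better level, ωB97M-V/def2-TZVP, gives gas-phase barriers of 26.5 kcal/mol for the dimethoxymethyl member and 26.9 kcal/mol for the cyanomethyl member.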